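`CCC(=O)[N-:5][N+:3](C)=[CH2:6].CO[C:1]#[C:2]C>>CCC(=O)[N:5]1[N:3](C)[CH2:6][C:1](OC)=[C:2]1C`

`CCC(=O)[N-:5][N+:3](C)=[CH2:6].C[C:2]#[C:1]CO>>CCC(=O)[N:5]1[N:3](C)[CH2:6][C:1](CO)=[C:2]1C`

Taken from left to right as drawn, each of the two reactions is a 1,3-dipolar cycloaddition of an azomethine imine to an alkyne.

The single change between the two reactions is the group on C1: a methoxy group in the methoxy member, a hydroxymethyl group in the hydroxymethyl member. On the left-hand side of each reaction stand two separate molecules, the azomethine imine and an alkyne. The azomethine imine carries a propanoyl group on N5, which bears the negative formal charge, and a methyl group on N3, which bears the positive formal charge and is double-bonded to the methylene carbon C6. The alkyne has C1 and C2 joined by a triple bond, and a methyl group stands on C2. On the right-hand side stands one molecule without formal charges, and this molecule holds a five-membered ring. In both reactions C6-C1 and N5-C2 are new bonds, C6-N3 drops to a single bond and C1-C2 drops to a double bond. No connection between atoms is gone. The changed group stands on C1 on both sides, directly on an atom whose bonds change. In the methoxy member its oxygen is bonded to C1. In the hydroxymethyl member its methylene carbon is bonded to C1, and the hydroxyl oxygen is attached to that carbon.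

Only the level changes; the reaction energies stay electronic and in the gas phase; at neither level is a structure relaxed again: reactants and products stand as optimised at B3LYP-D3(BJ)/def2-SVP; for both members the reaction energy is taken between the separate, relaxed molecules of the two sides, right-hand side less left-hand side; two reaction energies within 1.0 kcal/mol of each other are too close to call; otherwise the more negative one is named as the lower.

The methoxy member's reaction energy at M06-2X/def2-TZVP amounts to -63.6 kcal/mol, the hydroxymethyl member's to -60.5 kcal/mol: the methoxy member is lower in reaction energy by 3.1 kcal/mol.

At ωB97M-V/def2-TZVP the methoxy member shows a reaction energy of -68.0 kcal/mol, the hydroxymethyl member one of -64.2 kcal/mol: the methoxy member is lower in reaction energy by 3.8 kcal/mol.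

Subtracting the methoxy member's reaction energy from the hydroxymethyl member's gives the energy of a formal exchange: the hydroxymethyl member's reaction forwards, the methoxy member's backwards.

As the level changes, the methoxy member's reaction energy shifts by -4.4 kcal/mol, the hydroxymethyl member's by -3.7 kcal/mol; the difference reads +3.1 kcal/mol at M06-2X/def2-TZVP and +3.8 kcal/mol at ωB97M-V/def2-TZVP and so changes by 0.7 kcal/mol.

From 257 reactions of this class 263 pairs were formed and counted: the median shift of a reaction energy is 3.2 kcal/mol in size, the median change of a difference 0.3 kcal/mol; eight in ten differences change by 0.6 kcal/mol or less; 212 pairs can be ranked at M06-2X/def2-TZVP, and at ωB97M-V/def2-TZVP the ranking is unchanged in 202, reversed in none and lost, as too close, in 10; the pairs counted for the class include this pair.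

On a further pair from this class, take the difference at ωB97M-V/def2-TZVP to be its value at M06-2X/def2-TZVP: within 0.6 kcal/mol of that value eight times out of ten; the ranking is kept in 202 of 212 ranked pairs; single reaction energies are shifted at least twice as much, 3.2 kcal/mol against 0.3 kcal/mol in the median; the 0.6 kcal/mol reflects how the differences scatter, not how accurate either level is.

Carried over unchanged, this pair's difference would be off by 0.7 kcal/mol, outside the 0.6 kcal/mol allowed; at M06-2X/def2-TZVP as at ωB97M-V/def2-TZVP, the lower reaction energy belongs to the methoxy member.

How often such an estimate holds was counted on some computed cases of the class; for further cases it may hold less often.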